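Which bonds change when the substrate meets the pyrrole, and how high is the climb?

Let us look at the drawing together: `Fc1ccc(cc1)/[C:6](=[NH+:3]/c1c(C(=O)N=C(N)N)ncc(n1)-c1ccccc1)C.c1[nH:5][c:7]([cH:1]c1)C.c1ccccc1OP(=O)([O-])Oc1ccccc1>>c1(-c2ccccc2)cnc(c([NH:3][C@:6]([C@H:1]2C=C[NH+:5]=[C:7]2C)(c2ccc(cc2)F)C)n1)C(N=C(N)N)=O.c1ccc(OP([O-])(Oc2ccccc2)=O)cc1`. C6 carries a methyl group and a fluorophenyl ring, and it is double-bonded to N3. N3 bears one hydrogen, the drawn positive charge and a pyrazine ring. On the other partner, C1 is a ring carbon with one hydrogen. It sits next to C7, which carries the methyl group and is bonded to N5. The diphenyl phosphate is drawn unchanged on both sides.

The drawing shows an addition of an indole or pyrrole to an iminium ion, with a phosphate beside both.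

Comparing the two sides, C6-C1 forms. C6-N3 turns into a single bond, C1-C7 becomes a single bond, and C7-N5 turns into a double bond.

What could one say before any calculation? The forecaster reasoned that the pyrazine on N3 would make the iminium strongly electrophilic, and that the methyl on C7 would help carry the developing cation. The forecaster argued that conjugation with the fluoroaryl ring should stabilise the iminium. It reasoned that attack at the beta carbon should be less favourable than attack at the free alpha position, and that the phosphate would hold the electrophile back. From these effects the forecaster inferred a value for the barrier. The forecaster reasoned that the step should be roughly thermoneutral or uphill since the pyrrole ring would give up its stabilisation and C6 would become a fully substituted centre. The forecaster concluded that the transition state should be fairly late, with the forming bond at a tight distance.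

Now the transition state. Wiberg bond orders stem from GFN2-xTB. The saddle point shows C6-C1 measuring 2.14 Å in the transition structure and a C6-C1 bond order of 0.34. Beside these stand a C6-N3 bond order of 1.31, a C1-C7 bond order of 1.27 and a C7-N5 bond order of 1.41. The guess of 2.05 Å for C6-C1 was 0.09 Å too short. For comparison, the computation yields C6-C1 of length 1.58 Å at the end of the path.

How high is the climb?

OrbMol v2 (a neural network potential) provided both geometries and energies. Gas-phase free energy (1 atm, 298 K, low modes treated after Grimme) is meant, counted from the minimum at the start of the path, except where stated; at the reactant end the molecules lie together as one complex. The computation shows a 20.0 kcal/mol barrier. The blind forecast of 17.0 kcal/mol for the barrier lay 3.0 kcal/mol too low. For the step as a whole, the computed figure is a reaction energy of 11.3 kcal/mol from one end of the path to the other, with the products together as an ion pair. The path was followed from a single starting conformer. The potential stands in for ωB97M-V in def2-TZVPD. To match DFT on like steps, the energy of the saddle point was raised by four tenths of a kcal/mol.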